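`CC(=O)[N-:3][N+:5](C)=[CH2:2].C[CH:6]=[CH2:1]`

Notes to self on one cycloaddition in four versions, kept short enough to reread.

Start with what sits on the reacting atoms. The dipole is the same in all four: `CC(=O)[N-:3][N+:5](C)=[CH2:2]`. Its carbon end, C2, is a bare methylene carrying two hydrogens, joined to N5. N5 carries the formal plus charge and a methyl group. N3 next door carries the formal minus charge and an acetyl group, so that group sits directly on one of the two dipole atoms that take up a new bond. The other partner is a monosubstituted alkene, with C1 as its bare methylene end and C6 as the carbon that bears the group. That alkene is `C=CC` in the methyl member, `C=C[N+](=O)[O-]` in the nitro member, `C=CC#N` in the cyano member and `C=CC=O` in the formyl member.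

The reaction, written out for the methyl member, is `CC(=O)[N-:3][N+:5](C)=[CH2:2].C[CH:6]=[CH2:1]>>CC(=O)[N:3]1[N:5](C)[CH2:2][C@@H:6](C)[CH2:1]1`. Two bonds form. C2-C6 is one new bond and N3-C1 is the other. C2-N5 drops to a single bond and C6-C1 drops to a single bond. The pairing stays the same in every member: C2 goes to the carbon with the group, N3 goes to the bare methylene end. The product holds a ring of five atoms, two neighbouring nitrogens and three carbons, as in `CC(=O)[N:3]1[CH2:1][C@H:6](C)[CH2:2][N:5]1C`. Going round it from the nitrogen with the acetyl group, the order is N3, N5, C2, C6, C1, and back to N3.

What differs sits on C6 and nowhere else, directly on an atom that takes up a new bond. The dipole and C1 are untouched from member to member. The four groups sort in two ways as drawn. By the atom joined to C6: carbon in the methyl, cyano and formyl members, nitrogen in the nitro member. By the bonding inside the group: the methyl group has single bonds only, while the nitro, cyano and formyl groups each carry a multiple bond starting at the atom on C6. The nitro group also brings formal charges of its own, a plus on its nitrogen and a minus on one oxygen.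

From the drawings alone, the forecaster reasoned that the ranking would come down to what the group does to the alkene. It reasoned that the dipole would act as a nucleophile with a high-lying filled orbital on C2 and N3, and that this orbital would meet the empty orbital of the alkene. The forecaster argued that a group pulling electrons from the alkene would lower that empty orbital and with it the barrier. The forecaster expected that the nitro group would be the strongest acceptor and that the nitro member would have the lowest barrier. The formyl member should come next, with a strong conjugating acceptor on C6. The forecaster thought that the cyano group would be a somewhat weaker conjugating acceptor than the formyl group, and it expected that the cyano member would sit a little above the formyl member. The forecaster judged that the methyl group would be a weak donor that raises the empty orbital of the alkene, and it expected that the methyl member would have the highest barrier by a clear margin.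

Time for the climb itself. Unless something else is named, an energy here is an electronic energy at ωB97M-V/def2-TZVP on geometries from B3LYP-D3(BJ)/def2-SVP in the gas phase, and a barrier is counted from the separated molecules. Each member's transition state is the exo one; the endo paths are not compared here.

Now the barriers. The blind forecast that the barriers would rise in the order the nitro member, the formyl member, the cyano member and the methyl member holds as far as the calculation tells them apart: in rising order of the barrier in electronic energy above the separated molecules at ωB97M-V/def2-TZVP//B3LYP-D3(BJ)/def2-SVP in the gas phase: the nitro member, 4.4 kcal/mol; the formyl member, 6.6 kcal/mol, and the cyano member, 7.1 kcal/mol, about the same; the methyl member, 13.3 kcal/mol. The series spans a range of 8.9 kcal/mol between the lowest and the highest value of the barrier in electronic energy above the separated molecules at ωB97M-V/def2-TZVP//B3LYP-D3(BJ)/def2-SVP in the gas phase in the series.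

What else changes from member to member next to those barriers? One quantity at a time from here on.

First quantity to hold beside them: the reaction energy. In rising order of the reaction energy in electronic energy between the separate, relaxed molecules of the two sides at ωB97M-V/def2-TZVP//B3LYP-D3(BJ)/def2-SVP in the gas phase: the nitro member, -49.1 kcal/mol, and the methyl member, -49.0 kcal/mol, and the cyano member, -48.4 kcal/mol, about the same; the formyl member, -46.8 kcal/mol.

Then the geometry at the saddle point, looked at through the new bond N3-C1. In rising order of the length of N3-C1 at the transition state: the nitro member, 2.08 Å, and the cyano member, 2.09 Å, and the formyl member, 2.11 Å, about the same; the methyl member, 2.29 Å.

For everything that comes next, the charges are IAO charges and the bond orders are of Wiberg's kind, in the IAO basis, at B3LYP-D3(BJ)/def2-SVP. The transition state is early in all four members.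

How far have the two new bonds come? The two forming bonds have made 31% of their change in bond order on average at the transition state of the methyl member, while the two forming bonds have made 26% of their change in bond order on average at the transition state of the nitro member. The two forming bonds have made 31% of their change in bond order on average at the transition state of the cyano member, and the two forming bonds have made 31% of their change in bond order on average at the transition state of the formyl member.

And how evenly do they change? In rising order of the synchronicity at the transition state: the nitro member, 0.73; the formyl member, 0.83, and the cyano member, 0.84, about the same; the methyl member, 0.91.

Charges next, starting at the atom that carries the group. In rising order of the charge on C6 at the transition state: the cyano member, -0.26 e, and the formyl member, -0.25 e, about the same; the nitro member, -0.19 e; the methyl member, -0.16 e.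

Does the charge on C6 go along with the barrier here?

Among the four members, in three of the five pairs that differ in both, the lower barrier in electronic energy above the separated molecules at ωB97M-V/def2-TZVP//B3LYP-D3(BJ)/def2-SVP in the gas phase goes with the more negative charge on C6 at the transition state, in the other two with the less negative: the two do not go one way together.

Over to the other alkene carbon, C1. In rising order of the charge on C1 at the transition state: the methyl member, -0.24 e; the formyl member, -0.20 e, and the nitro member, -0.20 e, and the cyano member, -0.19 e, about the same.

The remaining place to look is the pair of dipole atoms that take up the new bonds, C2 and N3. The calculation has a charge of -0.16 e on C2 at the transition state of the methyl member and a charge of -0.31 e on N3. Next comes a charge of -0.14 e on C2 at the transition state of the nitro member, beside a charge of -0.28 e on N3. Then there is a charge of -0.14 e on C2 at the transition state of the cyano member, with a charge of -0.28 e on N3. Finally there is a charge of -0.13 e on C2 at the transition state of the formyl member, alongside a charge of -0.29 e on N3.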